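Notes to self on `COC(=O)[C:8](C#N)=[N+:6]=[N-:1].COC(=O)[CH:2]=[CH2:7]>>COC(=O)[C@@:8]1(C#N)[N:6]=[N:1][CH2:7][C@@H:2]1C(=O)OC`. Start with what sits where. In `COC(=O)[C:8](C#N)=[N+:6]=[N-:1]`, C8 carries a methyl ester group and a cyano group, and it is joined to N6, which bears the formal positive charge; N1 is the terminal nitrogen with the formal negative charge. In `COC(=O)[CH:2]=[CH2:7]`, C2 carries the other methyl ester group and one hydrogen, while C7 is a plain methylene end.

Reading the product `COC(=O)[C@@:8]1(C#N)[N:6]=[N:1][CH2:7][C@@H:2]1C(=O)OC`: C8-C2 forms and N1-C7 forms, so the two ester-bearing carbons end up as neighbours and the methylene end goes to the terminal nitrogen. C8-N6 drops to a single bond, and C2-C7 drops to a single bond as well. The product ring as drawn has five members, with a nitrogen-nitrogen double bond in it. At the saddle point the reacting atoms form a ring of five atoms. All stationary points, saddle point and minima on both sides, were optimised at B3LYP-D3(BJ)/def2-SVP; any other level named below is a single-point energy on those structures.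

Questions to keep open. How high is the barrier at the geometry's own level? What does each other level make of the same saddle point? How does the reaction energy come out?

Convention for my own later reading: what follows is electronic energy at B3LYP-D3(BJ)/def2-SVP in the gas phase wherever nothing else is named, with each barrier counted from the separated molecules.

Barriers now, going by name of level. In the calculation, with the saddle point and the minima on both sides kept as optimised at B3LYP-D3(BJ)/def2-SVP, the barrier in electronic energy above the separated molecules in the gas phase comes to 13.0 kcal/mol at B3LYP-D3(BJ)/def2-SVP, 11.1 kcal/mol at B3LYP-D3(BJ)/6-31G(d), 20.0 kcal/mol at M06-2X/def2-TZVP, 12.3 kcal/mol at PBE0-D3(BJ)/def2-SVP, 14.9 kcal/mol at PBE0-D3(BJ)/def2-TZVP and 18.6 kcal/mol at ωB97X-D/6-311+G(d,p).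

Reaction energies next, only the ones I want on hand. The geometry's own level has a reaction energy in electronic energy between the separate, relaxed molecules of the two sides at B3LYP-D3(BJ)/def2-SVP in the gas phase that comes to -22.4 kcal/mol. A single point delivers a reaction energy in electronic energy between the separate, relaxed molecules of the two sides at B3LYP-D3(BJ)/6-31G(d)//B3LYP-D3(BJ)/def2-SVP in the gas phase that comes to -25.7 kcal/mol. Another one comes with a reaction energy in electronic energy between the separate, relaxed molecules of the two sides at M06-2X/def2-TZVP//B3LYP-D3(BJ)/def2-SVP in the gas phase that comes to -22.9 kcal/mol. On the list after that stands a reaction energy in electronic energy between the separate, relaxed molecules of the two sides at PBE0-D3(BJ)/def2-SVP//B3LYP-D3(BJ)/def2-SVP in the gas phase that comes to -30.3 kcal/mol.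

Now the shifts of the barrier, same sequence of levels. Set against B3LYP-D3(BJ)/def2-SVP, B3LYP-D3(BJ)/6-31G(d)//B3LYP-D3(BJ)/def2-SVP lowers the barrier, counted from the separated molecules, by 1.8 kcal/mol, both in electronic energy in the gas phase. Set against B3LYP-D3(BJ)/def2-SVP, M06-2X/def2-TZVP//B3LYP-D3(BJ)/def2-SVP raises the barrier, counted from the separated molecules, by 7.0 kcal/mol, both in electronic energy in the gas phase. Set against B3LYP-D3(BJ)/def2-SVP, PBE0-D3(BJ)/def2-SVP//B3LYP-D3(BJ)/def2-SVP moves the barrier, counted from the separated molecules, by 0.7 kcal/mol, which counts as about the same, both in electronic energy in the gas phase. Set against B3LYP-D3(BJ)/def2-SVP, PBE0-D3(BJ)/def2-TZVP//B3LYP-D3(BJ)/def2-SVP raises the barrier, counted from the separated molecules, by 2.0 kcal/mol, both in electronic energy in the gas phase. Set against B3LYP-D3(BJ)/def2-SVP, ωB97X-D/6-311+G(d,p)//B3LYP-D3(BJ)/def2-SVP raises the barrier, counted from the separated molecules, by 5.6 kcal/mol, both in electronic energy in the gas phase.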